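Notes for later, one step. As drawn in `CN[CH:4]([NH2:7])[CH2:2]C.C=[C:5]=[NH:9]>>[H]/[N:7]=[CH:4]\NC.C=[C:5]([NH2:9])[CH2:2]C`, C4 carries one hydrogen, the amino nitrogen N7, a methylamino group and the methylene carbon C2, and C2 carries a methyl group. In the partner, a methylene end is double-bonded to C5, C5 is double-bonded to N9, and N9 carries one hydrogen.

A class here gathers steps in which the same bonds change; in this step a carbon-carbon bond forms, a hydrogen-nitrogen bond forms, a carbon-carbon bond breaks, a hydrogen-nitrogen bond breaks, a carbon-nitrogen single bond becomes a double bond and a carbon-nitrogen double bond becomes a single bond; its fellow members are steps that start from two molecules, from a public data set, recomputed here. For the class it counts which bonds change and which of them share an atom, nothing else in the molecules; no member has more than 10 non-hydrogen atoms.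

Now the molecules one at a time. `C[CH2:2][CH:4]([NH2:7])NC` is a saturated diamine with both nitrogens on the one carbon C4, and its third heavy substituent there is an ethyl group, with C2 as the attached carbon. `C=[C:5]=[NH:9]` is the parent ketenimine, a chain of three heavy atoms joined by two double bonds. On the carbon side, C2-C4 breaks and C2-C5 forms, so the ethyl group ends up on C5. On the hydrogen side, N7-H7 breaks and N9-H7 forms, and H7 is the hydrogen that the two nitrogens exchange. C4-N7 rises to a double bond, and C5-N9 drops to a single bond. At the saddle point the reacting atoms form a ring of six atoms. New in the products: C4 now bears the imine nitrogen N7, which has one hydrogen left, next to the methylamino group, and C5 bears an amino group at N9 and the ethyl group beside its double bond to the methylene end.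

Measured from the separated molecules, the two barriers share one level, B3LYP-D3(BJ)/def2-SVP, which also gave geometries and harmonic frequencies; each gas counts as ideal, 1 atm, 298.15 K; in this class two molecules meet at the saddle point. Zero-point energy, thermal enthalpy and entropy all change on the way up; the first two changes, and minus the temperature times the third, make the electronic barrier a free energy of activation. A correction of +11.4 kcal/mol leads from this step's barrier of 62.0 kcal/mol in electronic energy to 73.4 kcal/mol in free energy. By itself the entropy term is +12.1 kcal/mol: two molecules that moved freely are one unit at the saddle point, and that motion is now vibration. In the 91 steps counted for this class the median correction is +10.5 kcal/mol, four in five from +8.4 kcal/mol to +11.7 kcal/mol; this step's correction lies inside that range. Adding 10.5 kcal/mol to the electronic barrier of each of these steps gave the one in free energy to within 2.1 kcal/mol in at least four cases in five: the margin to keep. The rule's answer for this step is 72.5 kcal/mol, the calculated barrier 73.4 kcal/mol; they part by 0.9 kcal/mol: inside the margin. With the geometries unchanged, a better level, ωB97M-V/def2-TZVP, gives this step an electronic barrier of 72.1 kcal/mol.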